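`CCO[C@H:7](C)[CH2:6][N+:8](C)(C)[O-:1]`

The forecaster pictured the oxygen O1 reaching back as an internal base for the hydrogen H7 on C7. In the drawn reactant, `CCO[C@H:7](C)[CH2:6][N+:8](C)(C)[O-:1]`, O1 is bonded to the positively charged N8, which also bears two methyl groups and is joined through C6 to C7. C7 carries H7, a methyl group and an ethoxy group. The drawn products are `[CH2:6]=[C:7](C)OCC` and `C[N:8](C)[OH:1]`. The ethoxy oxygen stays on C7 and so ends up on one end of the new double bond. In this step H7-O1 forms, H7-C7 breaks, C6-N8 breaks, and C7-C6 rises to a double bond.

The forecaster assumed that all of these changes would happen in one concerted event. It argued that the new double bond would be conjugated with a lone pair of the ethoxy oxygen, and that some of this stabilisation should reach the transition state. It reasoned that the ethoxy oxygen would withdraw inductively and make H7 somewhat more acidic, which should ease the proton transfer. The forecaster judged that a bent path for the hydrogen would keep the barrier from being low. It concluded that the barrier should sit slightly below that of the unsubstituted case. The forecaster expected H7 to stand roughly midway between C7 and O1 at the saddle point, with H7-C7 the longer of the two contacts. It reasoned that proton transfer and cleavage of C6-N8 should both be roughly half advanced at that point, and that the product should lie only modestly downhill, so it expected a central transition state.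

The calculation now takes over. What follows is electronic energy at ωB97M-V/def2-TZVP on geometries from B3LYP-D3(BJ)/def2-SVP in the gas phase wherever nothing else is named, with each barrier counted from the minimum at the reactant end of the path. How high is the climb? The step has a 32.6 kcal/mol barrier in electronic energy above the minimum at the reactant end of the path at ωB97M-V/def2-TZVP//B3LYP-D3(BJ)/def2-SVP in the gas phase. The blind forecast of 25.0 kcal/mol for the barrier in electronic energy above the minimum at the reactant end of the path at ωB97M-V/def2-TZVP//B3LYP-D3(BJ)/def2-SVP in the gas phase lies 7.6 kcal/mol under the calculated value. The energy balance of the whole step is a reaction energy in electronic energy between the minima at the two ends of the path at ωB97M-V/def2-TZVP//B3LYP-D3(BJ)/def2-SVP in the gas phase that comes to -1.1 kcal/mol.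

Where does the hydrogen stand at the saddle point? The carbon side runs from H7-C7 measuring 1.10 Å at the reactant end of the path to H7-C7 measuring 1.36 Å at the transition state. The forecast of 1.35 Å for H7-C7 is 0.01 Å shorter than the calculated value and counts as a hit. On the oxygen side the two values are H7-O1 measuring 0.97 Å at the product end of the path and H7-O1 measuring 1.26 Å at the transition state. Turning to this forming bond, the forecast of 1.25 Å for H7-O1 is 0.01 Å shorter than the calculated value and counts as a hit. What of the bond to nitrogen? It runs from C6-N8 measuring 1.53 Å at the reactant end of the path to C6-N8 measuring 2.10 Å at the transition state. Across C7-C6 the geometry shows an angle H7-C7-C6-N8 of 5° at the transition state.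

How far has each bond come by then? By bond order is meant the Wiberg bond order in the IAO basis, by charge the IAO charge, at B3LYP-D3(BJ)/def2-SVP. The two bonds to the hydrogen stand at a bond order of 0.43 for H7-O1 at the transition state and a bond order of 0.44 for H7-C7. The remaining two stand at a bond order of 0.38 for C6-N8 and a bond order of 1.34 for C7-C6. The bond order of H7-C7 at the transition state, 0.44, is larger than that of C6-N8, 0.38. The charges on the heteroatoms belong beside these values. The span on oxygen runs from O1 with a charge of -0.72 e at the reactant end of the path to O1 with a charge of -0.49 e at the transition state, and the span on nitrogen runs from N8 with a charge of 0.28 e at the reactant end of the path to N8 with a charge of 0.11 e at the transition state. For the migrating hydrogen the span runs from H7 with a charge of 0.14 e at the reactant end of the path to H7 with a charge of 0.22 e at the transition state.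

Progress along each bond can then be stated directly. H7-O1 has made 51% of its change in bond order, and H7-C7 has made 52% of its change in bond order. C6-N8 has made 57% of its change in bond order. At the transition state, H7-C7 and H7-O1 are about equally far along. Along the path the bonds change in one stage, and along the path H7-C7 and H7-O1 change together. The saddle point has a synchronicity of 0.96 at the transition state. The three forming and breaking bonds have made 53% of their change in bond order on average at the transition state. As to the look of the transition state, the blind forecast that the transition state would be central holds: the saddle point is central.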